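`CC[C:3]#[N+:4][N-:9]C.C/[CH:1]=[CH:8]\OC(F)(F)F`

Groups first. C3 carries an ethyl group, N9 carries a methyl group, and N4 stands between them with no group of its own. On the alkene, C1 carries a methyl group and C8 an oxygen atom, which in turn carries a trifluoromethyl group. The step as drawn: `CC[C:3]#[N+:4][N-:9]C.C/[CH:1]=[CH:8]\OC(F)(F)F>>CC[C:3]1=[N:4][N:9](C)[C@@H:1](C)[C@H:8]1OC(F)(F)F`

The step drawn here, read from left to right, is a 1,3-dipolar cycloaddition of a nitrile imine to an alkene.

Two bonds form, C3-C8 and N9-C1. C3-N4 is drawn triple on the left and double on the right, and C8-C1 drops to a single bond. The product has a ring of five atoms, with the methyl group and the oxygen on neighbouring ring carbons. At the saddle point the reacting atoms form a ring of five atoms.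

The saddle point and the minima on both sides were optimised at B3LYP-D3(BJ)/def2-SVP, and each other level below is a single point on those geometries. Open questions for later me: with the geometries left as they are, which way does the barrier shift at each other level, and by how much? How high is it then, level by level? And what reaction energy does each level give?

For these notes, here the level is B3LYP-D3(BJ)/def2-SVP in the gas phase, energies are told in electronic energy and a barrier is measured from the separated molecules, save where something else is named.

As for the dispersion term, at B3LYP-D3(BJ)/def2-SVP, in electronic energy, the D3(BJ) dispersion term lowers the barrier, counted from the separated molecules, by 8.0 kcal/mol. As for the basis set, going from B3LYP-D3(BJ)/def2-SVP to B3LYP-D3(BJ)/def2-TZVP//B3LYP-D3(BJ)/def2-SVP, in electronic energy in the gas phase, raises the barrier, counted from the separated molecules, by 3.4 kcal/mol. The next level brings another functional and another basis set: going from B3LYP-D3(BJ)/def2-SVP to M06-2X/6-31G(d)//B3LYP-D3(BJ)/def2-SVP, in electronic energy in the gas phase, raises the barrier, counted from the separated molecules, by 1.5 kcal/mol. Now that same functional with the other basis set of this series: going from B3LYP-D3(BJ)/def2-SVP to M06-2X/def2-TZVP//B3LYP-D3(BJ)/def2-SVP, in electronic energy in the gas phase, raises the barrier, counted from the separated molecules, by 5.4 kcal/mol. Last, a third functional on that basis set: going from B3LYP-D3(BJ)/def2-SVP to ωB97X-D/def2-TZVP//B3LYP-D3(BJ)/def2-SVP, in electronic energy in the gas phase, raises the barrier, counted from the separated molecules, by 5.9 kcal/mol.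

Now the barriers themselves, in the same order of levels, with the level of the geometries at the head. With the saddle point and the minima on both sides kept as optimised at B3LYP-D3(BJ)/def2-SVP, the barrier in electronic energy above the separated molecules in the gas phase comes to 2.9 kcal/mol at B3LYP-D3(BJ)/def2-SVP, 10.9 kcal/mol at B3LYP/def2-SVP, 6.3 kcal/mol at B3LYP-D3(BJ)/def2-TZVP, 4.4 kcal/mol at M06-2X/6-31G(d), 8.3 kcal/mol at M06-2X/def2-TZVP and 8.8 kcal/mol at ωB97X-D/def2-TZVP.

The reaction energies come next, in that order again. The calculation has a -66.3 kcal/mol reaction energy at B3LYP-D3(BJ)/def2-SVP in the gas phase, in electronic energy, between the separate, relaxed molecules of the two sides and a -57.7 kcal/mol reaction energy at B3LYP/def2-SVP//B3LYP-D3(BJ)/def2-SVP in the gas phase, in electronic energy, between the separate, relaxed molecules of the two sides. Then stand a -58.4 kcal/mol reaction energy at B3LYP-D3(BJ)/def2-TZVP//B3LYP-D3(BJ)/def2-SVP in the gas phase, in electronic energy, between the separate, relaxed molecules of the two sides and a -74.2 kcal/mol reaction energy at M06-2X/6-31G(d)//B3LYP-D3(BJ)/def2-SVP in the gas phase, in electronic energy, between the separate, relaxed molecules of the two sides. The series closes with a -66.6 kcal/mol reaction energy at M06-2X/def2-TZVP//B3LYP-D3(BJ)/def2-SVP in the gas phase, in electronic energy, between the separate, relaxed molecules of the two sides and a -67.6 kcal/mol reaction energy at ωB97X-D/def2-TZVP//B3LYP-D3(BJ)/def2-SVP in the gas phase, in electronic energy, between the separate, relaxed molecules of the two sides.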